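Which alkyne carbon of `Cl[C:6]#[CH:7]` bonds to which end of `C/[N+:3]([CH2-:9])=[CH:8]\c1ccc([N+](=O)[O-])cc1`, and does the calculation tell the two orientations apart?

Reading the drawing, for later me. In the bigger partner, C9 is a methylene end with the formal negative charge, N3 carries the methyl group and the formal positive charge, and C8 carries a hydrogen and the nitrophenyl ring. The alkyne has two different ends: C6 carries the chlorine and C7 carries a hydrogen. C8 and C9 are the two carbons that have to reach the alkyne, so a five-membered ring closes through N3 whichever way round the alkyne lies. Each product keeps the methyl group on N3 and the aryl ring on C8, the N3-C8 double bond drops to a single bond, and C6 and C7 end as the ring double bond.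

One orientation: `C/[N+:3]([CH2-:9])=[CH:8]\c1ccc([N+](=O)[O-])cc1.Cl[C:6]#[CH:7]>>C[N:3]1[CH2:9][C:6](Cl)=[CH:7][C@H:8]1c1ccc([N+](=O)[O-])cc1`. C8-C7 and C9-C6 form in the same step. This is the substituted carbon at unsubstituted carbon path: C6, with its chlorine, goes onto the methylene end C9, and C7 goes onto the aryl-bearing C8.

The other orientation: `C/[N+:3]([CH2-:9])=[CH:8]\c1ccc([N+](=O)[O-])cc1.Cl[C:6]#[CH:7]>>C[N:3]1[CH2:9][CH:7]=[C:6](Cl)[C@@H:8]1c1ccc([N+](=O)[O-])cc1`. Here C8-C6 and C9-C7 form, and this is the substituted carbon at substituted carbon path: C6 goes onto the aryl-bearing C8, and C7 goes onto C9. The two paths share no new bond.

For tracking bonds, one convention: the bond orders are of Wiberg's kind, in the IAO basis, at B3LYP-D3(BJ)/def2-SVP. Open questions, then. How far has each new bond come at each transition state? Within a path, has one bond got ahead of its partner? What barrier does each path have? And what separates the two transition states, if anything?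

Start with the orientation that joins C6 to C9. C8-C7 stands at 16% of its change in bond order at the transition state of the substituted carbon at unsubstituted carbon path, and C9-C6 stands at 21% of its change in bond order. Do those two count as a real difference inside the path? In the calculation, at the transition state of the substituted carbon at unsubstituted carbon path, C9-C6 and C8-C7 are about equally far along.

Now the orientation that joins C6 to C8. C8-C6 stands at 16% of its change in bond order at the transition state of the substituted carbon at substituted carbon path, and C9-C7 stands at 20% of its change in bond order. Put the same question to this pair, and the computed answer is that C9-C7 and C8-C6 are about equally far along at the transition state of the substituted carbon at substituted carbon path.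

On to energies, with one convention for all of them: the setting, unless another is named: electronic energy, ωB97M-V/def2-TZVP//B3LYP-D3(BJ)/def2-SVP, the gas phase, with a barrier measured from the separated molecules. How high is each saddle point? The barrier in electronic energy above the separated molecules at ωB97M-V/def2-TZVP//B3LYP-D3(BJ)/def2-SVP in the gas phase on the substituted carbon at substituted carbon path, 0.2 kcal/mol, and that on the substituted carbon at unsubstituted carbon path, 0.5 kcal/mol, are about the same. Written as a gap, the barrier in electronic energy above the separated molecules at ωB97M-V/def2-TZVP//B3LYP-D3(BJ)/def2-SVP in the gas phase of the substituted carbon at unsubstituted carbon path and that of the substituted carbon at substituted carbon path lie 0.3 kcal/mol apart, which counts as about the same. For the opening question, the line to keep in these notes is this one: the substituted carbon at substituted carbon path and the substituted carbon at unsubstituted carbon path lie too close to name a winner.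

What can still set the two transition states apart? Setting the two forming bonds of each path side by side, the two paths are about the same in the mean share of their change in bond order that the two forming bonds have made and the synchronicity, all at the transition state. As for where they stand along the way, the transition state is early in both paths.

What does differ is the connectivity of the products: the chlorine-bearing C6 is bonded to C9 in one ring and to C8 in the other. How do those two rings compare in energy with the starting molecules? The reaction energy in electronic energy between the separate, relaxed molecules of the two sides at ωB97M-V/def2-TZVP//B3LYP-D3(BJ)/def2-SVP in the gas phase on the substituted carbon at substituted carbon path, -94.5 kcal/mol, and that on the substituted carbon at unsubstituted carbon path, -94.1 kcal/mol, are about the same.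

One final look at the barriers, this time from the level that produced the geometries. The barrier in electronic energy above the separated molecules at B3LYP-D3(BJ)/def2-SVP in the gas phase on the substituted carbon at substituted carbon path, -1.6 kcal/mol, and that on the substituted carbon at unsubstituted carbon path, -1.0 kcal/mol, are about the same.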